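`O=[c:8]1[o:7][n:6][c:4](-[c:1]2ccoc2)[o:2]1>>O=[C:8]=[O:7].c1c[c:1]([N:6]=[C:4]=[O:2])co1`

`COc1cc[c:1](-[c:4]2[n:6][o:7][c:8](=O)[o:2]2)cc1>>COc1cc[c:1]([N:6]=[C:4]=[O:2])cc1.O=[C:8]=[O:7]`

As drawn, from left to right, either reaction is a loss of carbon dioxide from a dioxazolone to an isocyanate (the Lossen type).

The 3-furyl member and the 4-methoxyphenyl member differ in one group, the one on C4: a 3-furyl ring in the former, a 4-methoxyphenyl ring in the latter. Each reactant is built on a five-membered ring. Round that ring, C4 is bonded to N6, N6 to O7, O7 to C8, C8 to O2 and O2 to C4, and C8 also bears a carbonyl oxygen outside the ring. In both members C1-N6 forms, while C1-C4, N6-O7 and C8-O2 break. C4-O2 and O7-C8 each rise to a double bond. The changed group is joined through C1, and C1 is itself a reacting atom: it stands on C4 in the reactant and on N6 in the product. The rest of the group lies further off. In the 3-furyl member the ring oxygen is one ring carbon away from C1; in the 4-methoxyphenyl member the methoxy group stands across the benzene ring from C1. The products are carbon dioxide, made of C8, O7 and the carbonyl oxygen, and an isocyanate in which N6, C4 and O2 form the chain and N6 carries the group.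

The two barriers have one kind of zero: the reactant at its lowest located minimum; all barriers here are electronic energies from one level, B3LYP-D3(BJ)/def2-SVP; two barriers that lie 1.0 kcal/mol or less apart count as too close to call; each structure is the one optimised in the gas phase, and the solvent model is laid on it by a single point. In the gas phase the barrier is 41.4 kcal/mol for the 3-furyl member and 41.5 kcal/mol for the 4-methoxyphenyl member; with 0.1 kcal/mol between the two, the barriers are too close to call. The 3-furyl member comes to a barrier of 41.1 kcal/mol in a conductor-like polarizable continuum model of acetonitrile, the 4-methoxyphenyl member to one of 39.6 kcal/mol: the two lie 1.5 kcal/mol apart, and the 4-methoxyphenyl member has the lower barrier. Between the gas phase and the conductor-like model of acetonitrile the two barriers move by -0.3 kcal/mol (the 3-furyl member) and -1.9 kcal/mol (the 4-methoxyphenyl member); the 4-methoxyphenyl member's barrier less the 3-furyl member's makes a gap of +0.1 kcal/mol before the change and of -1.5 kcal/mol after, a move of 1.6 kcal/mol. Taking the counted pairs of the class together, 269 pairs of 190 reactions, the same change of medium moves a barrier by 0.7 kcal/mol in the median and a pair's gap by 0.4 kcal/mol, sizes without sign; eight of ten gaps move by 0.9 kcal/mol or less; 63 of the pairs have a gap that is called in the gas phase: in the conductor-like model of acetonitrile the order is kept in 51 of these, turned round in none and too close to call in 12; the count holds this pair too. As for a further pair of this class, the estimate of the gap in the conductor-like model of acetonitrile is the gap in the gas phase, to within 0.9 kcal/mol in eight cases of ten; a barrier by itself moves by 0.7 kcal/mol in the median, more than a gap (0.4 kcal/mol) but less than twice as far; these numbers leave aside how near the continuum model comes to the truth. The gap of this pair moves by 1.6 kcal/mol, which lies beyond the 0.9 kcal/mol of eight in ten; the order of the two is too close to call in the gas phase and called in the conductor-like model of acetonitrile, with the 4-methoxyphenyl member the lower.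

How often such an estimate holds was counted on some computed cases of the class; for further cases it may hold less often.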